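Bonds to make and break, read off `CCC[NH2+:4][BH3-:9].FC[CH:8]=[O:3]>>CCC[NH:4][BH2:9].FC[CH2:8][OH:3]`: H4-N4 breaks and H4-O3 forms, carrying H4 from N4 to O3; B9-H9 breaks and H9-C8 forms, carrying H9 from B9 to C8. One molecule is propylamine borane. Its N4 bears the propyl chain, H4 and one further hydrogen, has a formal plus charge and is bonded to B9. B9 bears H9 and two further hydrogens and has a formal minus charge. The other molecule is fluoroacetaldehyde. Its formyl carbon C8 bears one hydrogen and a double bond to O3, and the group on C8 is a methylene carbon bearing the fluorine. C8-O3 drops to a single bond. On the alcohol side, O3 now bears the former H4 and C8 now bears the former H9. On the boron side, the formal charges are gone: N4 now bears the propyl chain and one hydrogen, and B9 bears two hydrogens.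

This reaction's class has a card (the numbers of one class's reactions, counted together), which rests on 41 reactions of our own computing; each is, as drawn, a transfer of two hydrogens from an amine borane to a carbonyl group; all of them pair ammonia borane with an aldehyde whose formyl group stands on a saturated carbon, or a ketone, or an amine borane with formaldehyde, an aldehyde whose formyl group stands on a saturated carbon, or a ketone; they have 8 to 11 non-hydrogen atoms in all. Measured from the separated molecules, every barrier here is an electronic energy at ωB97M-V/def2-TZVP//B3LYP-D3(BJ)/def2-SVP in the gas phase. The card's barriers have a median of 3.4 kcal/mol; eight of ten lie between 1.3 kcal/mol and 7.8 kcal/mol. As an estimate for a member left out, the median of the others has a mean absolute error of 2.3 kcal/mol; for 46% of the members it lies within two kcal/mol. Made without this reaction, the estimate is 3.6 kcal/mol. This reaction's barrier from the calculation itself is 3.0 kcal/mol. The range of eight in ten of the card's barriers has this one inside it. The estimate came out 0.6 kcal/mol too high, a miss smaller than the card's mean error of 2.3 kcal/mol. At the saddle point, in eight of ten of the card's reactions H4-O3 measures between 1.31 Å and 1.44 Å; the card's estimate is 1.38 Å, the calculated length 1.40 Å; in eight of ten of the card's reactions H9-C8 measures between 1.37 Å and 1.42 Å; the card's estimate is 1.40 Å, the calculated length 1.38 Å; in eight of ten of the card's reactions H4-N4 measures between 1.11 Å and 1.18 Å; the card's estimate is 1.14 Å, the calculated length 1.13 Å; in eight of ten of the card's reactions B9-H9 measures between 1.35 Å and 1.38 Å; the card's estimate is 1.36 Å, the calculated length 1.37 Å.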